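For the step `CCC(=O)CC[C@@H:9]([CH3:1])[O:7][C:6](SC)=[S:3]>>CCC(=O)CC[CH:9]=[CH2:1].CS[C:6](=[O:7])[SH:3]`, what barrier and what reaction energy does the calculation give at each of three levels of theory, and how far do the barriers differ from level to level?

C9 carries O7, the methyl carbon C1 and a chain that runs through two methylene groups to a ketone. O7 links C9 to C6, and C6 carries the thione sulfur S3 and a methylthio group. H1 is one of the hydrogens on C1. Reading across the arrow, the H1-S3 bond forms, while the H1-C1 bond and the C9-O7 bond break. C1-C9 rises to a double bond, O7-C6 rises to a double bond, and C6-S3 drops to a single bond. The step drawn here, read from left to right, is a Chugaev elimination.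

The saddle point and the minima on both sides were optimised at B3LYP-D3(BJ)/def2-SVP, and at that saddle point the reacting atoms form a ring of six atoms. The other two levels are single points on these geometries. How high is the barrier at each level? How far does each single-point value stand from the value at the level of the geometries?

Here the level is B3LYP-D3(BJ)/def2-SVP in the gas phase, energies are told in electronic energy and a barrier is measured from the reactant at its lowest located minimum, save where something else is named. For the step as drawn, the calculation gives a barrier of 36.5 kcal/mol above the reactant at its lowest located minimum, in electronic energy at B3LYP-D3(BJ)/def2-SVP in the gas phase. The first single point yields a barrier of 36.7 kcal/mol above the reactant at its lowest located minimum, in electronic energy at B3LYP-D3(BJ)/6-31G(d)//B3LYP-D3(BJ)/def2-SVP in the gas phase. The second yields a barrier of 46.0 kcal/mol above the reactant at its lowest located minimum, in electronic energy at M06-2X/6-31G(d)//B3LYP-D3(BJ)/def2-SVP in the gas phase.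

What of the two sides of the step, with the alkene `C=CCCC(=O)CC` and `CSC(=O)S` set against `CCC(=O)CC[C@@H](C)OC(=S)SC`? Here the computed result is a reaction energy that comes to 21.0 kcal/mol between the separate, relaxed molecules of the two sides, in electronic energy at B3LYP-D3(BJ)/def2-SVP in the gas phase. The first single point brings a reaction energy that comes to 23.7 kcal/mol between the separate, relaxed molecules of the two sides, in electronic energy at B3LYP-D3(BJ)/6-31G(d)//B3LYP-D3(BJ)/def2-SVP in the gas phase. The second brings a reaction energy that comes to 26.2 kcal/mol between the separate, relaxed molecules of the two sides, in electronic energy at M06-2X/6-31G(d)//B3LYP-D3(BJ)/def2-SVP in the gas phase.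

Now the distance between the barriers, in the same order of levels. For the first single point, with B3LYP-D3(BJ)/def2-SVP as the reference, B3LYP-D3(BJ)/6-31G(d)//B3LYP-D3(BJ)/def2-SVP moves the barrier, counted from the reactant at its lowest located minimum, by no more than 0.2 kcal/mol, in electronic energy in the gas phase: the two values count as about the same. For the second, with B3LYP-D3(BJ)/def2-SVP as the reference, M06-2X/6-31G(d)//B3LYP-D3(BJ)/def2-SVP gives a barrier, counted from the reactant at its lowest located minimum, that is 9.5 kcal/mol higher, in electronic energy in the gas phase. Outside that comparison, ωB97M-V/def2-TZVP, which benchmarks usually find more accurate, gives this step a barrier of 42.7 kcal/mol and a reaction energy of +18.1 kcal/mol on the same geometries.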